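`C=C/[CH:2]=[N+:3](/C)[O-:6].CC[C:5](C)=[CH2:4]`

The bonds that have to be made are C2-C4 and O6-C5, and the reaction as drawn is `C=C/[CH:2]=[N+:3](/C)[O-:6].CC[C:5](C)=[CH2:4]>>C=C[C@H:2]1[N:3](C)[O:6][C@@:5](C)(CC)[CH2:4]1`. As drawn, from left to right, this step is a 1,3-dipolar cycloaddition of a nitrone to an alkene. No bond is drawn as broken outright: C2-N3 drops to a single bond, and C4-C5 drops to a single bond. N3-O6 is drawn as a single bond on both sides, and the formal charges on N3 and O6 are absent from the right-hand structure.

On the left, C2 carries the vinyl group and a hydrogen, N3 carries a methyl group and a formal positive charge, and O6 carries a formal negative charge. The alkene has a methylene end, C4, and a substituted end, C5, which bears a methyl group and an ethyl group. The new bonds therefore join C2 to the methylene end and O6 to the substituted end. The drawn product holds a five-membered ring, with the vinyl group outside it. The path followed here is the endo one, with the methyl group on C5 as the reference group.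

For the energies, unless something else is named, an energy here is an electronic energy at B3LYP-D3(BJ)/def2-SVP in the gas phase and a barrier is counted from the complex of the two partners. For the bonds, the charges are IAO charges and the bond orders are of Wiberg's kind, in the IAO basis. Along the path the bonds change in one stage. The atoms to watch along the path are C2 and C4, and O6 and C5. In the calculation, the point at 27% of the stretch of the path in which the bonds change has an electronic energy at B3LYP-D3(BJ)/def2-SVP in the gas phase of 14.8 kcal/mol above the complex of the two partners, with 2.45 Å for C2-C4 (bond order 0.15), 2.30 Å for O6-C5 (0.14).

Where does the transition state lie? The transition state is reached at 50% of the stretch of the path in which the bonds change. What separates C2 from C4 and O6 from C5 there? The point at 50% of the stretch of the path in which the bonds change has an electronic energy at B3LYP-D3(BJ)/def2-SVP in the gas phase of 19.6 kcal/mol above the complex of the two partners, with 2.17 Å for C2-C4 (bond order 0.41), 2.09 Å for O6-C5 (0.35). How is that position to be graded by bond order? The two forming bonds have made 40% of their change in bond order at the transition state, on average: by that measure (under 40% early, over 60% late) it is central; where it lies on the way, in per cent of the stretch, is another measure.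

How high is the barrier? The calculation gives a barrier of 19.6 kcal/mol above the complex of the two partners, in electronic energy at B3LYP-D3(BJ)/def2-SVP in the gas phase. Beside it stands a barrier of 21.8 kcal/mol above the complex of the two partners, in electronic energy at ωB97M-V/def2-TZVP//B3LYP-D3(BJ)/def2-SVP in the gas phase.

Then C2 and C4, and O6 and C5, are looked at once more. Computed along the same path, the point at 99% of the stretch of the path in which the bonds change has an electronic energy at B3LYP-D3(BJ)/def2-SVP in the gas phase of 8.5 kcal/mol below the complex of the two partners, with 1.59 Å for C2-C4 (bond order 0.94), 1.59 Å for O6-C5 (0.83). The path goes on beyond the point at 99% of that stretch: the energy there is still 5.6 kcal/mol above the minimum at the product end of the path. The computed step has a reaction energy that comes to -14.1 kcal/mol between the minima at the two ends of the path, in electronic energy at B3LYP-D3(BJ)/def2-SVP in the gas phase.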